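`O=[S:4](C(F)F)C(F)F.O=[N+]([O-])c1cccc([C:9](=[O:1])[O:8][OH:6])c1`

Sulfur S4 carries one oxo oxygen and two difluoromethyl groups. In the second molecule, the hydroxyl oxygen O6 with its hydrogen H6 is bonded to O8, and O8 sits on the carbonyl carbon C9, which also holds the carbonyl oxygen O1 and a benzene ring with a nitro group meta to C9. The reaction as drawn is `O=[S:4](C(F)F)C(F)F.O=[N+]([O-])c1cccc([C:9](=[O:1])[O:8][OH:6])c1>>O=[S:4](C(F)F)(C(F)F)=[O:6].O=[N+]([O-])c1cccc([C:9]([OH:1])=[O:8])c1`. Partner A is `O=[S:4](C(F)F)C(F)F`, which bears S4, and partner B is `[O:1]=[C:9]([O:8][OH:6])c1cccc([N+](=O)[O-])c1`, which bears O1, H6, O6, O8 and C9. Comparing the two sides, S4-O6 forms and O6-O8 breaks, while O6-H6 breaks and H6-O1 forms. Two bonds form and two break. At the carboxyl end, O8-C9 rises to a double bond and C9-O1 drops to a single bond. Several questions stay open. How far has each of the four bonds come at the saddle point? In what sequence do they change? Which partner gives up electrons? As drawn, from left to right, this step is an oxidation of a sulfoxide to a sulfone by a peracid. The barrier is computed for the neutral sulfoxide and the neutral peracid in the gas phase, so it gives no rate, and this step alone does not show how a sulfoxide compares with its sulfide.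

The reactant has an O6-H6 distance of 0.99 Å at the reactant end of the path and an O6-O8 distance of 1.42 Å. The optimised saddle point, with a single imaginary frequency of 388i cm-1, has lengths of 2.01 Å for S4-O6 and 1.58 Å for H6-O1 and 1.02 Å for O6-H6 and 1.82 Å for O6-O8 at the transition state. Here the bond orders are of Wiberg's kind, in the IAO basis and the charges are IAO charges, at B3LYP-D3(BJ)/def2-SVP. On the oxygen transfer, O6-O8 stands at 51% of its change in bond order at the transition state, and S4-O6 stands at 36% of its change in bond order. On the hydrogen transfer, H6-O1 stands at 15% of its change in bond order, and O6-H6 stands at 14% of its change in bond order. Along the path O6-O8 changes before O6-H6, and along the path H6-O1 and O6-H6 change together. The four forming and breaking bonds have made 29% of their change in bond order on average at the transition state. For the step as a whole, the saddle point is early, and the path runs in one stage.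

Which way does charge go between the molecules? Partner A has given up 0.41 e of charge at the transition state, and partner B has taken up 0.41 e of charge at the transition state. Of the two orbital pairings, the gap from the HOMO of partner A to the LUMO of partner B at B3LYP-D3(BJ)/def2-SVP, 4.2 eV, is smaller than the gap from the HOMO of partner B to the LUMO of partner A at B3LYP-D3(BJ)/def2-SVP, 7.4 eV.

How high is the barrier? Unless something else is named, barriers are counted from the separated molecules and given in enthalpy, in the gas phase, at ωB97M-V/def2-TZVP//B3LYP-D3(BJ)/def2-SVP. The calculation gives a 24.3 kcal/mol barrier at ωB97M-V/def2-TZVP//B3LYP-D3(BJ)/def2-SVP in the gas phase, in enthalpy, above the separated molecules. What does it cost to bend each partner into shape, and what does their interaction pay back? The 4.3 kcal/mol of electronic energy to distort partner A, the 26.4 kcal/mol of electronic energy to distort partner B and the electronic interaction energy of -19.9 kcal/mol between them add up to the barrier of 10.8 kcal/mol in electronic energy above the separated molecules at B3LYP-D3(BJ)/def2-SVP in the gas phase. And where does the step end? Its end point lies at a -63.6 kcal/mol reaction energy at ωB97M-V/def2-TZVP//B3LYP-D3(BJ)/def2-SVP in the gas phase, in enthalpy, between the separate, relaxed molecules of the two sides.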